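Let us begin with what the forecaster could see, and what it could not. It could see the structures, the bonds that change, the level and the medium; it could see no number of the calculation. We put the same drawing on the board: `O=[C:9]1[CH2:5][C@:6](c2ccccc2Cl)(C(F)(F)F)[O:7]1>>O=[C:9]=[O:7].FC(F)(F)[C:6](c1ccccc1Cl)=[CH2:5]`. As drawn, from left to right, this step is a loss of carbon dioxide from a beta-lactone ([2+2] cycloreversion to an alkene).

Let us read the left side slowly. The ring has four atoms: the methylene carbon C5, the quaternary carbon C6, the ring oxygen O7 and the carbonyl carbon C9. C5 is joined to C6 and to C9, and O7 closes the ring between C6 and C9. C6 bears two groups outside the ring, an ortho-chlorophenyl ring and the trifluoromethyl group. C9 bears the carbonyl oxygen. On the right side the ring is gone. C5-C9 breaks and C6-O7 breaks. C5-C6 rises to a double bond in the alkene, and O7-C9 rises to a double bond in carbon dioxide.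

What would somebody make of this with no computer at hand? The forecaster reasoned that the substituents on C6 would matter most. It expected positive charge to build on C6 as O7 departed. It thought the ortho-chlorophenyl ring would support that charge. It thought the trifluoromethyl group would oppose it. The forecaster inferred that C6-O7 should stretch further than C5-C9 at the transition state. The forecaster reasoned that the aryl group should bring the barrier somewhat below that of the unsubstituted parent, and that the trifluoromethyl group should partly cancel this. The forecaster concluded that the transition state would be central, since one bond should be far along while the other should be only modestly stretched. Each of these lines of thought would end in a figure for the barrier, a figure for each breaking bond and a word for the position.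

Now we open the calculation. The saddle point it locates has a single imaginary frequency of 820i cm-1. We take the geometry one bond at a time. The carbon-carbon bond of the ring comes in with a C5-C9 distance of 1.53 Å at the reactant end of the path, and the saddle point has a C5-C9 distance of 1.74 Å at the transition state. The forecast of 1.92 Å for C5-C9 came out 0.18 Å too long. Across the ring stands the other breaking bond, with a C6-O7 distance of 1.46 Å at the reactant end of the path and a C6-O7 distance of 2.21 Å at the transition state. On that distance, the forecast of 2.12 Å for C6-O7 came out 0.09 Å too short, which counts as a hit. Which bond carries the motion through the saddle point? Of the stretching of the two breaking bonds in the imaginary mode, C5-C9 makes up 76%.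

We turn now to bond orders and charges, and here the charges are IAO charges and the bond orders are of Wiberg's kind, in the IAO basis, at B3LYP-D3(BJ)/def2-SVP. The bond order of C5-C9 at the transition state, 0.60, is larger than that of C6-O7, 0.17. The partners in this exchange, the bonds drawn double on the right, show a C5-C6 bond order of 1.22 at the transition state and an O7-C9 bond order of 1.47. The ring oxygen carries a charge of -0.36 e on O7 at the reactant end of the path and then a charge of -0.52 e on O7 at the transition state. The carbonyl carbon shows a charge of 0.54 e on C9 at the reactant end of the path and then a charge of 0.58 e on C9 at the transition state. How far has each breaking bond come? C5-C9 has covered 37% of the way to its product bond order, and C6-O7 has covered 81% of the way to its product bond order. On average the two breaking bonds stand at 59% of their change in bond order. The blind forecast that the transition state would be central holds: the saddle point is central. Then the path as a whole: along the path the bonds change in one stage, and along the path C6-O7 changes before C5-C9.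

That leaves the energies. For these, the level is ωB97M-V/def2-TZVP//B3LYP-D3(BJ)/def2-SVP in the gas phase and the energies are given in electronic energy, unless something else is named; a barrier is counted from the reactant at its lowest located minimum. The overall change comes to a -8.5 kcal/mol reaction energy in electronic energy between the separate, relaxed molecules of the two sides at ωB97M-V/def2-TZVP//B3LYP-D3(BJ)/def2-SVP in the gas phase. A continuum medium enters next: going from the gas phase to a conductor-like polarizable continuum model of acetonitrile at B3LYP-D3(BJ)/def2-SVP, in electronic energy, lowers the barrier, counted from the reactant at its lowest located minimum, by 3.9 kcal/mol. Going from the gas phase to a conductor-like polarizable continuum model of toluene at B3LYP-D3(BJ)/def2-SVP, in electronic energy, lowers the barrier, counted from the reactant at its lowest located minimum, by 1.9 kcal/mol. Now the height of the saddle point itself: the barrier in electronic energy above the reactant at its lowest located minimum in the gas phase, always with the saddle point and the minima on both sides as optimised at B3LYP-D3(BJ)/def2-SVP, comes to 41.3 kcal/mol at B3LYP-D3(BJ)/def2-SVP, 51.5 kcal/mol at M06-2X/6-31G(d), 49.5 kcal/mol at M06-2X/def2-TZVP, 47.0 kcal/mol at PBE0-D3(BJ)/def2-SVP and 49.4 kcal/mol at ωB97M-V/def2-TZVP. The blind forecast of 37.0 kcal/mol for the barrier in electronic energy above the reactant at its lowest located minimum at ωB97M-V/def2-TZVP//B3LYP-D3(BJ)/def2-SVP in the gas phase came out 12.4 kcal/mol too low.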